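The bromo member: `O=[C:4]=[CH:7]Br.C1CC([CH:9]=[O:3])C1>>O=[C:4]1[C@@H:7](Br)[C@H:9](C2CCC2)[O:3]1`. The fluoro member: `O=[C:4]=[CH:7]F.C1CC([CH:9]=[O:3])C1>>O=[C:4]1[C@H:7](F)[C@@H:9](C2CCC2)[O:3]1`.

The pair shown is made of two reactions of a single class: from left to right as drawn, a [2+2] cycloaddition of a ketene with a carbonyl compound to a beta-lactone each time.

Same in both: the second reactant, cyclobutanecarbaldehyde, a ring of four carbons carrying one aldehyde group. Its aldehyde carbon is C9 and its oxygen is O3, joined by a double bond. The frame of the ketene is shared too: C4 is double-bonded to its own oxygen and to C7, and C7 carries one hydrogen. The left-hand side of each reaction is two separate molecules; the right-hand side is one, a beta-lactone built on a four-membered ring. In ring sequence its atoms are C4, C7, C9 and O3, with C4 as the carbonyl carbon and the cyclobutyl group on C9. Two bonds are new on the right-hand side: C7-C9 forms, and C4-O3 forms. Nothing is drawn as breaking outright: C7-C4 drops to a single bond, and C9-O3 drops to a single bond. The one change from member to member is the halogen: the bromo member has bromine, the fluoro member fluorine. On both sides it sits directly on C7, an atom whose bonds change: the ketene's end carbon on the left, a ring carbon on the right.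

Only the level changes; the reaction energies stay electronic and in the gas phase; right-hand side less left-hand side, taken between the separate, relaxed molecules of the two sides: that is either member's reaction energy; at neither level is a structure relaxed again: reactants and products stand as optimised at B3LYP-D3(BJ)/def2-SVP; lower means further towards the negative; at 1.0 kcal/mol or less apart, two reaction energies are too close to call.

At B3LYP-D3(BJ)/def2-SVP, -37.7 kcal/mol is computed as the reaction energy of the bromo member, -45.7 kcal/mol as that of the fluoro member, so that the fluoro member lies 8.0 kcal/mol lower.

The bromo member has a reaction energy of -38.2 kcal/mol at ωB97M-V/def2-TZVP, the fluoro member one of -46.4 kcal/mol, so that the fluoro member lies 8.2 kcal/mol lower.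

Run the fluoro member's reaction forwards and the bromo member's backwards, on paper: the energy of that exchange is the fluoro member's reaction energy less the bromo member's.

As the level changes, the bromo member's reaction energy shifts by -0.5 kcal/mol, the fluoro member's by -0.7 kcal/mol; the difference reads -8.0 kcal/mol at B3LYP-D3(BJ)/def2-SVP and -8.2 kcal/mol at ωB97M-V/def2-TZVP and so changes by 0.2 kcal/mol.

From 357 reactions of this class 461 pairs were formed and counted: the median shift of a reaction energy is 0.8 kcal/mol in size, the median change of a difference 0.4 kcal/mol; eight in ten differences change by 0.9 kcal/mol or less; 393 pairs can be ranked at B3LYP-D3(BJ)/def2-SVP, and at ωB97M-V/def2-TZVP the ranking is unchanged in 382, reversed in none and lost, as too close, in 11; this pair is part of that count.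

On a further pair from this class, the difference at B3LYP-D3(BJ)/def2-SVP serves as the estimate at ωB97M-V/def2-TZVP, to within 0.9 kcal/mol eight times out of ten; the ranking is kept in 382 of 393 ranked pairs; one reaction energy alone shifts by 0.8 kcal/mol in the median, at least double the 0.4 kcal/mol of a difference; the counts compare one setting with the other and give no verdict on either level.

For this pair the rule is off by 0.2 kcal/mol, a miss within the 0.9 kcal/mol that covers eight pairs in ten; the fluoro member stays the lower member, at B3LYP-D3(BJ)/def2-SVP and at ωB97M-V/def2-TZVP.

How often such an estimate holds was counted on some computed cases of the class; for further cases it may hold less often.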